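As drawn, the three-nitrogen chain `C/[N:4]=[N+:3](\C)[N-:6]c1c(F)c(F)c(F)c(F)c1F` carries a methyl group on N4, a methyl group on N3 and a pentafluorophenyl group on N6, with the formal positive charge on N3 and the formal negative charge on N6. Opposite it stands propyne, `C[C:8]#[CH:5]`, in which C8 bears a methyl group and C5 bears a single hydrogen. N4 and N6 are the two ends of the chain, and C5 and C8 are the two ends of the triple bond. Each end of the chain must therefore find one alkyne carbon, and N3 remains between them. Either way a five-membered ring of three nitrogens and two carbons closes. In both drawn products C5 and C8 are joined by a double bond, and N4-N3 drops to a single bond.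

The fork lies in the orientation alone. On path 2, `C/[N:4]=[N+:3](\C)[N-:6]c1c(F)c(F)c(F)c(F)c1F.C[C:8]#[CH:5]>>C[N:4]1[N:3](C)[N:6](c2c(F)c(F)c(F)c(F)c2F)[CH:5]=[C:8]1C`, N4-C8 and N6-C5 form, and the nitrogen with the pentafluorophenyl group ends up bonded to the carbon that bears hydrogen. On path 1, `C/[N:4]=[N+:3](\C)[N-:6]c1c(F)c(F)c(F)c(F)c1F.C[C:8]#[CH:5]>>C[N:4]1[N:3](C)[N:6](c2c(F)c(F)c(F)c(F)c2F)[C:8](C)=[CH:5]1`, N4-C5 and N6-C8 form, and the same nitrogen ends up bonded to the carbon that bears the methyl group.

The forecaster reasoned that N6 would be the more nucleophilic end of the chain and N4 the more electrophilic one. It reasoned, probably mistakenly, that the methyl group of propyne would leave C5 with the larger lobe for attack by a nucleophile, a lobe that the usual picture places on C8. On that reasoning, the forecaster expected that the electronic preference would pair N6 with C5 and N4 with C8. The forecaster reasoned that the wide pentafluorophenyl group on N6 would meet interference from the methyl group on C8 in path 1, and that path 2 would spare it this. The forecaster thought that the two effects would reinforce each other, and that the barrier of path 2 would lie below that of path 1 by a definite gap.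

Energies are given in electronic energy at ωB97M-V/def2-TZVP//B3LYP-D3(BJ)/def2-SVP in the gas phase, unless something else is named, and a barrier is counted from the separated molecules. As for the two barriers, the blind forecast that path 2 would have the lower barrier holds: the barrier in electronic energy above the separated molecules at ωB97M-V/def2-TZVP//B3LYP-D3(BJ)/def2-SVP in the gas phase on path 2, 18.2 kcal/mol, is lower than that on path 1, 19.8 kcal/mol. The blind forecast of 2.5 kcal/mol for the gap by which path 2 would lie below the other, both barriers taken in electronic energy above the separated molecules at ωB97M-V/def2-TZVP//B3LYP-D3(BJ)/def2-SVP in the gas phase, came out 0.9 kcal/mol too large, which counts as a hit. In the calculation, the barrier in electronic energy above the separated molecules at ωB97M-V/def2-TZVP//B3LYP-D3(BJ)/def2-SVP in the gas phase of path 1 lies 1.6 kcal/mol above that of path 2, and path 2 is favoured over path 1, of the paths computed.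

What do the two transition states look like? Bond orders are Wiberg bond orders in the IAO basis, at B3LYP-D3(BJ)/def2-SVP. At each of them the reacting atoms form a ring of five. The saddle point of path 2 shows lengths of 2.08 Å for N4-C8 and 2.20 Å for N6-C5 at the transition state of path 2, with a synchronicity of 0.93 at the transition state of path 2. On average the two forming bonds stand at 34% of their change in bond order at the transition state of path 2. The saddle point of path 1 shows lengths of 1.95 Å for N4-C5 and 2.44 Å for N6-C8 at the transition state of path 1, with a synchronicity of 0.73 at the transition state of path 1. On average the two forming bonds stand at 32% of their change in bond order at the transition state of path 1.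

Set side by side, the mean share of their change in bond order that the two forming bonds have made at the transition state of path 2, 34%, and that at the transition state of path 1, 32%, are about the same. The transition state is early in both paths. The balance between the two forming bonds is the next question: the synchronicity at the transition state of path 2, 0.93, is larger than that at the transition state of path 1, 0.73.

Then come the two ring products, the regioisomers `CC1=CN(c2c(F)c(F)c(F)c(F)c2F)N(C)N1C` and `CC1=CN(C)N(C)N1c1c(F)c(F)c(F)c(F)c1F`. For these, the reaction energy in electronic energy between the separate, relaxed molecules of the two sides at ωB97M-V/def2-TZVP//B3LYP-D3(BJ)/def2-SVP in the gas phase on path 1, -52.9 kcal/mol, is lower than that on path 2, -51.3 kcal/mol. A final comparison concerns the barriers themselves: the barrier in electronic energy above the separated molecules at B3LYP-D3(BJ)/def2-SVP in the gas phase on path 2, 12.1 kcal/mol, and that on path 1, 12.4 kcal/mol, are about the same.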